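In `Cc1cc(Oc2ccccc2)c[n:4][c:1]1[N:5]=[N+:3]=[N-:7]>>Cc1cc(Oc2ccccc2)c[n:4]2[c:1]1[n:5][n:3][n:7]2` one bond has to be made, N4-N7, and no bond has to be broken outright. N4 is the nitrogen of the six-membered ring, and it stands right beside C1, the ring carbon that carries the azide chain through N5. N7 is the open end of that chain and bears the formal negative charge, while N3 in the middle bears the formal positive charge. Once N7 reaches back to N4, the chain closes on itself and the atoms N4, C1, N5, N3 and N7 make up a ring. C1-N5, single as drawn on the left, gains double-bond character in the new ring. The product has a five-membered ring fused to the old six-membered one, and the methyl group and the phenoxy group stay in their places on the six-membered ring. The step drawn here, read from left to right, is an azide-tetrazole ring closure.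

A synthetic chemist wants two plain things from a calculation here. How high is the barrier to closing N4-N7, and how much does that number depend on the level used? Does the product lie above or below the azide, and does the answer change from level to level?

The saddle point and the minima on both sides were optimised at B3LYP-D3(BJ)/def2-SVP, and the other levels are single points on those same structures. Here the level is B3LYP-D3(BJ)/def2-SVP in the gas phase, energies are told in electronic energy and a barrier is measured from the reactant at its lowest located minimum, save where something else is named. Closing N4-N7 costs a 20.6 kcal/mol barrier at B3LYP-D3(BJ)/def2-SVP in the gas phase, in electronic energy, above the reactant at its lowest located minimum.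

Now the single points, taken one by one. One of them gives an 18.3 kcal/mol barrier at B3LYP/6-31G(d)//B3LYP-D3(BJ)/def2-SVP in the gas phase, in electronic energy, above the reactant at its lowest located minimum. A second one puts the step at a 21.3 kcal/mol barrier at M06-2X/6-31G(d)//B3LYP-D3(BJ)/def2-SVP in the gas phase, in electronic energy, above the reactant at its lowest located minimum. The third reports a 21.8 kcal/mol barrier at ωB97X-D/def2-TZVP//B3LYP-D3(BJ)/def2-SVP in the gas phase, in electronic energy, above the reactant at its lowest located minimum.

Next comes the other end of the step, the fused product against the azide. The geometry's own level returns a reaction energy of 0.6 kcal/mol at B3LYP-D3(BJ)/def2-SVP in the gas phase, in electronic energy, between the reactant and the product, each at its lowest located minimum. The first single point comes to a reaction energy of -2.3 kcal/mol at B3LYP/6-31G(d)//B3LYP-D3(BJ)/def2-SVP in the gas phase, in electronic energy, between the reactant and the product, each at its lowest located minimum. The one after it has a reaction energy of -5.8 kcal/mol at M06-2X/6-31G(d)//B3LYP-D3(BJ)/def2-SVP in the gas phase, in electronic energy, between the reactant and the product, each at its lowest located minimum. The third stands at a reaction energy of -4.5 kcal/mol at ωB97X-D/def2-TZVP//B3LYP-D3(BJ)/def2-SVP in the gas phase, in electronic energy, between the reactant and the product, each at its lowest located minimum.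

That leaves the barrier once more: how far does each single point stand from the figure at the geometry's own level? Take them in the same order. With B3LYP-D3(BJ)/def2-SVP as the reference, B3LYP/6-31G(d)//B3LYP-D3(BJ)/def2-SVP gives a barrier, counted from the reactant at its lowest located minimum, that is 2.3 kcal/mol lower, in electronic energy in the gas phase. Turning to the second single point, with B3LYP-D3(BJ)/def2-SVP as the reference, M06-2X/6-31G(d)//B3LYP-D3(BJ)/def2-SVP moves the barrier, counted from the reactant at its lowest located minimum, by no more than 0.7 kcal/mol, in electronic energy in the gas phase: the two values count as about the same. For the third, with B3LYP-D3(BJ)/def2-SVP as the reference, ωB97X-D/def2-TZVP//B3LYP-D3(BJ)/def2-SVP gives a barrier, counted from the reactant at its lowest located minimum, that is 1.2 kcal/mol higher, in electronic energy in the gas phase.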